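The bonds to be made and broken are read from `C=[CH2:6].[H]/N=[C:7](/C)[N:1](C)N>>C[NH:1]N.[H]/N=[C:7](/C)[CH:6]=C`: C7-C6 forms and N1-H6 forms, C6-H6 breaks and N1-C7 breaks. What changes in this step is this: a carbon-carbon bond forms, a hydrogen-nitrogen bond forms, a carbon-hydrogen bond breaks and a carbon-nitrogen bond breaks; the class of this step holds steps that start from two molecules, taken from a public data set and computed anew, that share one pattern of such changes with it. The class takes in which changing bonds share an atom and leaves out all else in a structure; in size the members go up to 10 non-hydrogen atoms. The first reactant, `C=[CH2:6]`, is ethene, two equal carbons joined by a double bond; C6 is one of these carbons, and H6 is one of the four hydrogens of the molecule. The second reactant, `[H]/N=[C:7](/C)[N:1](C)N`, has C7 at its centre. C7 carries a methyl group, a double bond to an imine nitrogen that bears one hydrogen, and a single bond to N1. N1 carries a methyl group and an amino group with two hydrogens, and it bears no hydrogen of its own. Neither reactant contains a ring. At the saddle point the reacting atoms C6, H6, N1 and C7 form a ring of four atoms. The products are methylhydrazine, `C[NH:1]N`, with the former H6 now on N1, and `[H]/N=[C:7](/C)[CH:6]=C`, with the new bond C7-C6 joining C7 to a vinyl group, whose inner carbon C6 now bears one hydrogen.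
Barriers from the separated molecules, in electronic energy, in the gas phase, on geometries optimised at B3LYP-D3(BJ)/def2-SVP. 81.7 kcal/mol at B3LYP/def2-SVP, 75.2 kcal/mol at B3LYP-D3(BJ)/def2-SVP: this step's barrier moves by -6.5 kcal/mol between the two. That move has a median of -6.1 kcal/mol in its class (130 steps computed alike) and runs from -7.7 kcal/mol to -4.8 kcal/mol in eight of ten: this step lies inside that span. What carries over to a next step computed alike is the barrier at B3LYP/def2-SVP plus the class's median, with an allowance of 1.6 kcal/mol, as an estimate of the barrier at B3LYP-D3(BJ)/def2-SVP: it held in eight of ten or more of these steps. Left as it stands, this step's 81.7 kcal/mol at B3LYP/def2-SVP lies 6.5 kcal/mol from its barrier at B3LYP-D3(BJ)/def2-SVP; once the median is added the distance is 0.4 kcal/mol (the sum: 75.6 kcal/mol): within the allowance. This step is itself among the 130 steps counted.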